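`CO[C:6]1=[C:7](OC(C)(C)C)[CH2:1][S:8](=O)(=O)[CH2:4]1`

The bonds at issue are C1-S8 and C4-S8, in the step `CO[C:6]1=[C:7](OC(C)(C)C)[CH2:1][S:8](=O)(=O)[CH2:4]1>>CO[C:6]([C:7](OC(C)(C)C)=[CH2:1])=[CH2:4].O=[S:8]=O`. As drawn, from left to right, this step is a cheletropic loss of sulfur dioxide from a 3-sulfolene to a diene.

The reactant side is one molecule, `CO[C:6]1=[C:7](OC(C)(C)C)[CH2:1][S:8](=O)(=O)[CH2:4]1`, a sulfone whose sulfur stands in a five-membered ring. That sulfur is S8, and the two ring carbons bonded to it, C1 and C4, are methylene carbons. The ring's carbon-carbon double bond joins C6 and C7, which carry the two ether groups: a methoxy group on C6 and a tert-butoxy group on C7. The product side holds two molecules. One is `[CH2:4]=[C:6](OC)[C:7](=[CH2:1])OC(C)(C)C`, an open-chain diene in which C1 and C4 are the terminal methylene carbons. The other is `O=[S:8]=O`, sulfur dioxide, which contains S8 and its two oxygen atoms. C1-S8 breaks and C4-S8 breaks in the same step, and the ring is gone on the product side. No pair of atoms is bonded on the product side that was unbonded on the reactant side. What changes along the four carbons C1, C7, C6 and C4 is the placing of the double bonds: C1-C7 rises to a double bond, C6-C4 rises to a double bond, and C7-C6 drops to a single bond.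

Energies, geometries and harmonic frequencies alike come from B3LYP-D3(BJ)/def2-SVP, gas phase; the class is one in which one molecule becomes two; both reaction energies are taken between the separate, relaxed molecules of the two sides, the reactant side's energy being taken off the product side's; free energies are for ideal gases at 298.15 K, each species at 1 atm. For this step the calculation gives a reaction energy of 3.4 kcal/mol in electronic energy and of -12.5 kcal/mol in free energy: its correction is -15.9 kcal/mol. By itself the entropy term is -13.4 kcal/mol: each of the two products has translation and rotation of its own, where the one reactant had a single share; beside the entropy term stands -2.5 kcal/mol of zero-point energy and thermal enthalpy. Over all 8,144 computed steps in which one molecule becomes two, whatever their class, none larger than 24 non-hydrogen atoms, around a median of -15.1 kcal/mol, four in five of the corrections lie from -17.1 kcal/mol to -13.3 kcal/mol; without a class to go by, the estimate is the electronic reaction energy less 15.1 kcal/mol, give or take 2.0 kcal/mol. That margin comes from the steps counted, most of which lose a small molecule, and does not hold for every class: many steps that split a molecule take off about 18 kcal/mol. In this one class 493 steps are counted: median correction -16.5 kcal/mol, four fifths of them between -17.4 kcal/mol and -15.9 kcal/mol; this step's own correction lies at the upper end of that range. The class's rule gives a further step's reaction energy in free energy as its electronic reaction energy less 16.5 kcal/mol, give or take 0.9 kcal/mol, as far as that range reaches from the median; such a margin covers the correction alone and says nothing of how accurate either reaction energy is. For this step the count of molecules alone leads to -11.7 kcal/mol, the calculation to -12.5 kcal/mol: a gap of 0.8 kcal/mol, inside the count's margin of 2.0 kcal/mol. With the class's median instead, 3.4 kcal/mol less 16.5 kcal/mol makes -13.1 kcal/mol, 0.6 kcal/mol away from the computed -12.5 kcal/mol, inside the class's margin of 0.9 kcal/mol; the nearer estimate is the class's. A basis as small as def2-SVP describes oxidised sulfur poorly. On the same geometries the more reliable ωB97M-V/def2-TZVP gives this step an electronic reaction energy of +12.9 kcal/mol.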